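Which groups sit next to the copper here, and what happens to them? Here is the step: `[Cu:5]<-1(<-[C:8]2N(C=CN2c2c(C)cc(C)cc2C)c2c(cc(cc2C)C)C)([B:4]2[O:3]CCO2)<-[CH:9](=[CH2:6]1)CN(c1nc([n+](OS(=O)(=O)[O-:7])c(n1)[NH2:1])[NH2:2])CC=C>>[Cu:5]([C@@H:9](CN(CC=C)c1nc([n+](OS(=O)([O-:7])=O)c(n1)[NH2:1])[NH2:2])[CH2:6][B:4]1[O:3]CCO1)<-[C:8]1N(c2c(C)cc(cc2C)C)C=CN1c1c(cc(C)cc1C)C`. At the start Cu5 carries a dimesityl imidazolylidene carbene and a boryl group. The alkene C9-C6 sits side-on on the same metal, and the boron of the boryl group lies in a ring with two oxygens, O3 among them. C9 carries a methylene arm to a nitrogen that holds an allyl group and a triazine ring, and that ring bears two amino groups and a sulfate on a ring nitrogen. In kind, the step is an insertion of an alkene into a copper-boron bond that leaves copper on the inner carbon. By the drawing, C6-B4 forms, and Cu5-B4 and Cu5-C6 break. After the step the boryl ring sits on C6 and copper stays on C9, which now holds one hydrogen, the methylene arm and C6. The direction of addition was set by the drawing and not found by the calculation, and the direction with Cu5 on C6 is not covered here. No other reactive group of the molecule was tested. Both geometries and energies come from OrbMol v2, which is a neural network potential; OrbMol v2 imitates ωB97M-V/def2-TZVPD, and a small network trained at that level on similar steps corrected energies and geometries alike. All three points were treated with paired spins, as a singlet.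

The forecaster had the structures, the type of step, the method and a remark on the start, but no number. The forecaster read the start as a weakly held side-on alkene complex, with the empty orbital on boron ready to take electrons from the alkene and the carbene staying firmly on copper as a spectator. It reasoned that boron attacked the terminal carbon C6, the less hindered end, while C9 with its substituent stayed on copper, through a cyclic saddle in which the alkene had rotated into the plane of the copper-boron bond. It judged the motion easy with that empty orbital assisting, yet it kept its barrier up a little, as the start was already a stabilised complex. It expected the distant triazine and its charged sulfate to add only a small electrostatic effect, and it treated H1 and H2 as spectators. It reasoned that a strong carbon-boron bond and a copper-alkyl bond, won at the cost of the copper-boron bond and the alkene pi bond, made the step clearly downhill, trimmed a little by the secondary alkyl. It expected Cu5-B4 to stretch only modestly at the saddle, as boron stayed partly bridged.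

Now read the same atoms in the calculation, starting at the metal. Cu5-B4 is 2.04 Å both in the starting form and at the top of the barrier. Cu5-C6 is 2.04 Å in the starting form, 1.97 Å at the top of the barrier and 2.93 Å in the final form. At the top of the barrier Cu5-C9 is 2.03 Å; it is 2.14 Å in the starting form and 1.96 Å in the final form. At the top of the barrier Cu5-C8 measures 1.91 Å; it is 1.99 Å in the starting form and 1.93 Å in the final form. Next come the alkene carbons and the new bond. C9-C6 passes from 1.38 Å in the starting form to 1.48 Å at the top of the barrier and to 1.55 Å in the final form. In the final form C6-B4 reads 1.56 Å. No length is given for C6-B4 in the transition structure, where the method is less certain. Then look at the far end of the molecule, where H2 and H1 sit on the amino groups of the triazine, O3 in the boryl ring and O7 on the sulfate. The distance H2···O3 runs from 2.9 Å through 3.3 Å at the top of the barrier to 2.2 Å. The contact H1···O7 reads 3.1 Å at the top of the barrier, against 3.0 Å in the starting form and 2.3 Å in the final form. The energies come last. Barriers count from the first minimum, in gas-phase electronic energy. The alkene and the boryl group cross a 7.1 kcal/mol barrier. One initial conformer underlies the barrier. The second minimum sits 31.2 kcal/mol below the first. Zero-point energy is left out of the electronic energies. Now set the forecast beside these results. On the barrier the forecaster named 11.0 kcal/mol, which is 3.9 kcal/mol too high. On the end minus the start the forecaster offered -21.0 kcal/mol, which is 10.2 kcal/mol too high. The forecast of 2.17 Å for Cu5-B4 in the transition state came out 0.13 Å too long. The earlier and later steps of the cycle were left out.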